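Start with what is drawn: `[CH:8]#[N+:4][O-:6].C[C:1](C)=[N:9]C(F)(F)F>>C[C:1]1(C)[O:6][N:4]=[CH:8][N:9]1C(F)(F)F`. C8 carries a hydrogen and is bonded to N4, which bears the positive charge and holds the negatively charged O6. C1 carries two methyl groups, N9 carries the trifluoromethyl group, and C1 and N9 are joined by a double bond. The new bonds are C8-N9 and O6-C1, N9-C1 drops to a single bond, and C8-N4 drops from a triple to a double bond. The product holds a ring of five atoms. As drawn, from left to right, this step is a 1,3-dipolar cycloaddition of a nitrile oxide to an imine.

A sceptic asks what a figure is before accepting it. How high is the saddle point, and above what? In which kind of energy? Does the answer move when the zero moves? Unless something else is named, an energy here is an electronic energy at ωB97M-V/def2-TZVP on geometries from B3LYP-D3(BJ)/def2-SVP in the gas phase, and a barrier is counted from the separated molecules. For this step the calculation finds a barrier of 12.8 kcal/mol in electronic energy above the separated molecules at ωB97M-V/def2-TZVP//B3LYP-D3(BJ)/def2-SVP in the gas phase.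

That figure leaves out vibration. Zero-point energy is the vibrational energy that a molecule retains even in its lowest vibrational state. Once it is counted, the step has a barrier of 14.3 kcal/mol in electronic energy with zero-point energy above the separated molecules at ωB97M-V/def2-TZVP//B3LYP-D3(BJ)/def2-SVP in the gas phase. What comes next on the way to a thermal quantity? Enthalpy comes next, with a barrier of 13.2 kcal/mol in enthalpy above the separated molecules at ωB97M-V/def2-TZVP//B3LYP-D3(BJ)/def2-SVP in the gas phase. And free energy? Here the step shows a barrier of 26.1 kcal/mol in free energy (harmonic, 1 atm) above the separated molecules at ωB97M-V/def2-TZVP//B3LYP-D3(BJ)/def2-SVP in the gas phase. Does the treatment of the low modes touch that figure? The calculation has a barrier of 26.1 kcal/mol in free energy (low modes after Grimme, 1 atm) above the separated molecules at ωB97M-V/def2-TZVP//B3LYP-D3(BJ)/def2-SVP in the gas phase. What of the standard state? The other standard state brings a barrier of 24.2 kcal/mol in free energy (harmonic, 1 M) above the separated molecules at ωB97M-V/def2-TZVP//B3LYP-D3(BJ)/def2-SVP in the gas phase. With both choices made, the step has a barrier of 24.2 kcal/mol in free energy (low modes after Grimme, 1 M) above the separated molecules at ωB97M-V/def2-TZVP//B3LYP-D3(BJ)/def2-SVP in the gas phase.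

Is there a second place on the path to count from? The step then shows a barrier of 18.9 kcal/mol in electronic energy above the complex of the two partners at ωB97M-V/def2-TZVP//B3LYP-D3(BJ)/def2-SVP in the gas phase. The matching free-energy count comes to a barrier of 22.4 kcal/mol in free energy (harmonic, 1 M) above the complex of the two partners at ωB97M-V/def2-TZVP//B3LYP-D3(BJ)/def2-SVP in the gas phase. How far apart do the two zeros lie? Counted from the complex of the two partners the barrier in electronic energy at B3LYP-D3(BJ)/def2-SVP in the gas phase is 8.0 kcal/mol higher than counted from the separated molecules. The depth of the complex is no sharp number here: in a double-zeta basis close partners borrow each other's basis functions, and that lowers both the complex and the transition state by a few kcal/mol against the separated molecules.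

Where does the step lead? The path ends with a reaction energy in electronic energy between the minima at the two ends of the path at ωB97M-V/def2-TZVP//B3LYP-D3(BJ)/def2-SVP in the gas phase that comes to -37.7 kcal/mol. It also has a reaction energy in electronic energy between the minima at the two ends of the path at B3LYP-D3(BJ)/def2-SVP in the gas phase that comes to -32.2 kcal/mol.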